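`COC(=O)[C:2]1=[C:5](C(F)(F)F)[C@@H:7]2[C:10](=O)[O:6][C@H:8]1[C:1](F)=[CH:4]2`

Two bridgehead carbons, C7 and C8, define this case, and each carries one hydrogen. C7 is bonded to the lactone carbonyl carbon C10 and C8 to the lactone oxygen O6, so C10 and O6 span the ring as a bridge. The neighbouring atoms differ: C5, beside C7, bears the trifluoromethyl group; C2, beside C8, bears the methyl ester group; C1, also beside C8, bears fluorine; and C4, beside C7, bears a hydrogen. C2 and C5 are joined by a double bond, as are C1 and C4.

As drawn, the step is `COC(=O)[C:2]1=[C:5](C(F)(F)F)[C@@H:7]2[C:10](=O)[O:6][C@H:8]1[C:1](F)=[CH:4]2>>O=[C:10]=[O:6].COC(=O)[c:2]1[cH:8][c:1](F)[cH:4][cH:7][c:5]1C(F)(F)F`. The step drawn here, read from left to right, is a retro-Diels-Alder loss of carbon dioxide from the bicyclic adduct of a 2-pyrone and an alkyne. Two bonds break, C7-C10 and C8-O6. Carbon dioxide, `O=C=O`, leaves, and the ring that holds C1, C2, C4, C5, C7 and C8 ends as the benzene ring of `COC(=O)c1cc(F)ccc1C(F)(F)F`.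

The forecaster reasoned that the two breaking bonds would differ in character. The forecaster thought the carbon-oxygen bond would be the weaker and the more polarised one, and it argued that the electron-poor alkene bearing the ester and trifluoromethyl groups would assist its cleavage. The forecaster concluded that C8-O6 would stretch first and that C7-C10 would follow through the same transition state, on a single-stage path with no intermediate. The forecaster expected an early transition state because it judged the products much more stable than the bicyclic reactant. The forecaster reasoned that the bicyclic framework and the electron-withdrawing substituents would lower the barrier.

Turning to the calculation, barriers are counted from the minimum at the reactant end of the path; unless something else is named they are given in electronic energy, in the gas phase, at B3LYP-D3(BJ)/def2-SVP. The bond orders are of Wiberg's kind, in the IAO basis.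

First, the shape of the path. The blind forecast that the path would run in one stage holds: the path runs in one stage.

Where does the transition state lie? The transition state lies at 36% of the stretch of the path in which the bonds change. The blind forecast that the transition state would be early does not hold: judged by how far the bond changes have come at the transition state, 41% on average (under 40% early, over 60% late), the transition state is central; the per cent of the stretch says where it lies on the way, which is another measure.

The atoms to watch at this point are C7, C10, C8 and O6. 36% into the stretch of the path in which the bonds change, the electronic energy at B3LYP-D3(BJ)/def2-SVP in the gas phase stands at 16.2 kcal/mol above the minimum at the reactant end of the path; C7-C10 is 1.80 Å long (bond order 0.59), C8-O6 is 1.88 Å long (0.47).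

Now the height of the barrier: the calculation gives a barrier of 20.9 kcal/mol in electronic energy above the minimum at the reactant end of the path at ωB97M-V/def2-TZVP//B3LYP-D3(BJ)/def2-SVP in the gas phase, with a barrier of 16.2 kcal/mol in electronic energy above the minimum at the reactant end of the path at B3LYP-D3(BJ)/def2-SVP in the gas phase alongside it. The blind forecast of 27.0 kcal/mol for the barrier in electronic energy above the minimum at the reactant end of the path at B3LYP-D3(BJ)/def2-SVP in the gas phase came out 10.8 kcal/mol too high.

How do C8-O6 and C7-C10 stand to each other along the stretch? C8-O6 is half changed at 37% of the stretch of the path in which the bonds change, and C7-C10 is half changed at 47% of that stretch. The blind forecast that C8-O6 would change before C7-C10 along the path has the numbers leaning in its favour: they put C8-O6 ahead, though not by enough on every measure for a firm call.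

Toward the close of the stretch, the atoms to look at are still C7, C10, C8 and O6. 96% into the stretch of the path in which the bonds change, the electronic energy at B3LYP-D3(BJ)/def2-SVP in the gas phase stands at 23.5 kcal/mol below the minimum at the reactant end of the path; C7-C10 is 2.38 Å long (bond order 0.07), C8-O6 is 2.30 Å long (0.03).

At 96% of that stretch the path is not yet at its end: the energy there lies 33.7 kcal/mol above the minimum at the product end of the path. The step has a reaction energy in electronic energy between the minima at the two ends of the path at B3LYP-D3(BJ)/def2-SVP in the gas phase that comes to -57.2 kcal/mol.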